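At the reactant end of the path stand two molecules, the alkyne `C#CC(C)(C)c1cc(F)cc(F)c1` and the sulfenic acid `CSO`. Drawn with its labels, the step is `CC(C)(c1cc(F)cc(F)c1)[C:1]#[CH:5].C[S:7][OH:4]>>CC(C)(c1cc(F)cc(F)c1)[C:1](=[CH2:5])[S@:7](C)=[O:4]`. The step drawn here, read from left to right, is a syn addition of a sulfenic acid to an alkyne over five centres, giving the vinyl sulfoxide.

The labels tell which atoms are which. C1 is the inner alkyne carbon. It carries a quaternary carbon, and that carbon bears two methyl groups and a phenyl ring with two fluorine atoms. C5 is the terminal alkyne carbon and bears one hydrogen. In the sulfenic acid, S7 carries a methyl group and O4, and O4 carries H4. In the drawn product, the former H4 is bonded to C5, which has become a methylene end, S7 is bonded to C1, and O4 is doubly bonded to S7. Two bonds form, C5-H4 and C1-S7, and one breaks, O4-H4. C5-C1 is drawn as a triple bond on the left and as a double bond on the right. The methyl groups and the ring stand outside the bonds that form or break.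

Two conventions come in here. Here the level is B3LYP-D3(BJ)/def2-SVP in the gas phase, energies are told in electronic energy and a barrier is measured from the complex of the two partners, save where something else is named. By bond order is meant the Wiberg bond order in the IAO basis, by charge the IAO charge. Take H4, bonded to O4, with C5 as its new partner, and S7, with C1 as its new partner. The point at 1% of the stretch of the path in which the bonds change has an electronic energy at B3LYP-D3(BJ)/def2-SVP in the gas phase of 5.3 kcal/mol above the complex of the two partners, with 1.91 Å for C5-H4 (bond order 0.07), 2.85 Å for C1-S7 (0.06), 0.98 Å for O4-H4 (0.80).

Somewhere between the two ends of the path stands a transition state. Where does the transition state lie? The transition state is reached at 55% of the stretch of the path in which the bonds change. The step has a barrier that comes to 14.9 kcal/mol in electronic energy above the complex of the two partners at B3LYP-D3(BJ)/def2-SVP in the gas phase, and beside it stands a barrier that comes to 18.1 kcal/mol in electronic energy above the complex of the two partners at ωB97M-V/def2-TZVP//B3LYP-D3(BJ)/def2-SVP in the gas phase.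

How far have the three drawn bonds changed at that point? At the transition state the three forming and breaking bonds stand, on average, at 40% of their change in bond order; under 40% counts as early and over 60% as late, so it is central; the per cent of the stretch measures something else, the place on the way.

Two of the three bonds meet at H4, and the third joins S7 to C1. Do the bonds change together or one after the other? Along the path O4-H4 and C5-H4 change together. The path runs in one stage. For the two bonds at H4, C5-H4 reaches half of its change at 58% of the stretch of the path in which the bonds change, and O4-H4 reaches half of its change at 58% of that stretch. On the sulfur side, C1-S7 reaches half of its change at 57% of that stretch.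

How do O4-H4 and C5-H4 stand at the transition state? At the transition state, O4-H4 and C5-H4 are about equally far along.

Past the transition state, the atoms to look at are again H4, O4, C5, C1 and S7. The point at 76% of the stretch of the path in which the bonds change has an electronic energy at B3LYP-D3(BJ)/def2-SVP in the gas phase of 2.1 kcal/mol above the complex of the two partners, with 1.12 Å for C5-H4 (bond order 0.80), 2.24 Å for C1-S7 (0.63), 1.67 Å for O4-H4 (0.12). The point at 76% of that stretch is not the path's end: its energy stands 18.2 kcal/mol above the minimum at the product end of the path. The step as a whole has a -16.1 kcal/mol reaction energy in electronic energy between the minima at the two ends of the path at B3LYP-D3(BJ)/def2-SVP in the gas phase.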